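I start at the reactant end, where every bond still stands as drawn. The reaction is `Fc1cc(F)cc([C@H:1]2[CH2:9][CH:4]=[N:6]2)c1>>Fc1cc(F)cc(/[CH:1]=[N:6]\[CH:4]=[CH2:9])c1`.

I read the left side. C1 carries the aromatic ring with its two fluorines, and it also carries one hydrogen. The four-membered ring runs from C1 to C9, on to C4, on to N6 and back to C1. C4 and N6 share the double bond. C9 is the methylene carbon of that ring, with two hydrogens. C4 holds one hydrogen. N6 holds none.

Now the right side. The aromatic ring is the only ring left. The chain runs from that ring through C1 to N6, on to C4 and out to C9, which is now a terminal methylene. Every atom of the left side is still there, and the hydrogens stay where they were.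

The step drawn here, read from left to right, is a four-electron ring opening of a 1-azetine.

I compare the two sides bond by bond. C9-C1 breaks. C9-C4 rises to a double bond. N6-C1 rises to a double bond. C4-N6 drops to a single bond. That is my list, and I keep it.

Now I go to the path, and I fix my terms for it. What follows is electronic energy at B3LYP-D3(BJ)/def2-SVP in the gas phase wherever nothing else is named, with each barrier counted from the minimum at the reactant end of the path. The bond orders are of Wiberg's kind, in the IAO basis and the charges are IAO charges.

I pick one bond to follow. It is C9-C1, the ring bond that breaks. I stop at it on the climb. 24% into the stretch of the path in which the bonds change, the electronic energy at B3LYP-D3(BJ)/def2-SVP in the gas phase stands at 23.5 kcal/mol above the minimum at the reactant end of the path; C9-C1 is 1.92 Å long (bond order 0.82).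

Where does the transition state lie? The transition state comes at 56% of the stretch of the path in which the bonds change.

How does that place read against the bond changes? Judged by how far the bond changes have come, the transition state is central.

Does the path break into stages? The path has a single stage.

How high is the saddle point? The climb comes out as a 34.7 kcal/mol barrier in electronic energy above the minimum at the reactant end of the path at B3LYP-D3(BJ)/def2-SVP in the gas phase. Beside it stands a 39.2 kcal/mol barrier in electronic energy above the minimum at the reactant end of the path at ωB97M-V/def2-TZVP//B3LYP-D3(BJ)/def2-SVP in the gas phase.

At which place on the path is C9-C1 half changed? C9-C1 is half changed at 55% of the stretch of the path in which the bonds change.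

I go on along the path and look at C9-C1 again. 74% into the stretch of the path in which the bonds change, the electronic energy at B3LYP-D3(BJ)/def2-SVP in the gas phase stands at 30.9 kcal/mol above the minimum at the reactant end of the path; C9-C1 is 2.29 Å long (bond order 0.33). The point at 74% of that stretch is not the path's end: its energy stands 38.9 kcal/mol above the minimum at the product end of the path. The calculation gives a reaction energy of -8.0 kcal/mol in electronic energy between the minima at the two ends of the path at B3LYP-D3(BJ)/def2-SVP in the gas phase.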